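A: The forecaster saw the structures, the bonds that change, the level, the medium and what was asked, and no number of the calculation. Here is the step: `n1(ccc(NC(=O)[c:1]2[cH:5][c:9](cc(c2)Oc2ccc(C(N3CCC3)=O)cc2)OC2CCOCC2)n1)C.[CH3:8]>>C1CN(C1)C(=O)c1ccc(OC2=C[C:1](C(=O)Nc3ccn(n3)C)[C@H:5]([CH3:8])[C:9](=C2)OC2CCOCC2)cc1`.

B: What kind of step is it?

A: The change drawn is an addition of a small carbon radical to a carbon of a six-membered aromatic ring.

B: Which atoms matter?

A: C5 is the ring carbon between C1, which bears the amide group, and C9, which bears the tetrahydropyranyloxy group. C5-C8 forms, and in the product as drawn C1-C5 and C9-C5 are single bonds, with the unpaired electron drawn on C1.

B: How did the forecaster reach a barrier?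

A: It reasoned that a methyl radical needs some energy to begin disrupting the ring's pi system. The forecaster expected the unpaired electron to spread over C1, C9 and the carbon para to C5. It judged that the amide group on C1 would do most of the work, with the oxygen lone pairs at the other two positions adding some stabilisation. That should lower the barrier by a small amount compared with plain benzene.

B: What about the two groups beside C5?

A: The forecaster expected them to cost the incoming methyl radical only a small penalty. It also expected attraction between the radical and the large substrate to help the transition state slightly.

B: And the new bond?

A: The forecaster pictured an early transition state, so it expected the forming bond to be long there. It expected slight stabilisation of the adduct to make the transition state a little earlier.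

B: What stands behind the figures that come next?

A: For what follows, barriers start from the separated molecules, as gas-phase electronic energy. Behind both energies and geometries stands OrbMol v2, which is a neural network potential.

B: How high is the climb?

A: The calculation arrives at a barrier of 6.0 kcal/mol. The blind forecast of 7.0 kcal/mol for the barrier lies 1.0 kcal/mol over the calculated value. The barrier is that of one initial conformer.

B: And between the two sides?

A: The step comes with a reaction energy of -20.5 kcal/mol, between the separate, relaxed molecules of both sides.

B: Now the ring. What do the two bonds at C5 look like?

A: On the side of the amide group the ring has C1-C5 of length 1.40 Å at the path's start, C1-C5 at 1.42 Å at the saddle point and C1-C5 at 1.51 Å at the end of the path. On the other side of C5 it has C9-C5 measuring 1.39 Å at the reactant end, C9-C5 at 1.42 Å at the transition state and C9-C5 at 1.51 Å at the end of the path.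

B: Last, the bond that forms?

A: The optimised product has C5-C8 of length 1.55 Å at the path's product end. The saddle point has a C5-C8 distance of 2.21 Å in the transition state. The forecast of 2.28 Å for C5-C8 is 0.07 Å longer than the calculated value. The potential approximates ωB97M-V/def2-TZVPD. The energy of the separated reactants was raised by four tenths of a kcal/mol, to agree with DFT on similar steps.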